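Student: In `C/[N:7]=[NH+:6]/[CH-:9]C.C[CH2:8]C>>C[NH:7][NH:6][CH:9](C)[CH:8](C)C`, which bonds have to be made and which have to be broken?

Tutor: C9-C8 and N7-H8 have to be made, and C8-H8 has to be broken. Sorted by what happens to the bonds, this step stands with steps that start from two molecules, from a public data set, recomputed at one level, in which likewise a carbon-carbon bond forms, a hydrogen-nitrogen bond forms, a carbon-hydrogen bond breaks and a nitrogen-nitrogen double bond becomes a single bond. Of a structure only the changing bonds, and which of them have an atom in common, decide on membership; 9 non-hydrogen atoms is the largest member's size.

Take the two molecules in turn. The first is an open chain with a methyl group at each end. N7 carries one of those methyl groups and is double-bonded to N6. N6 carries one hydrogen and the formal positive charge, and it is singly bonded to C9. C9 carries the other methyl group, one hydrogen and the formal negative charge. The second molecule is propane: C8 is its central carbon, with two methyl groups and two hydrogens, and H8 is one of those two hydrogens.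

In the product, N6-N7 drops to a single bond, and neither formal charge remains. N7 now bears its methyl group, N6 and the former H8. N6 bears its hydrogen, N7 and C9. C9 bears its methyl group, its hydrogen, N6 and C8, and C8 bears C9 in place of H8.

B3LYP-D3(BJ)/def2-SVP, gas phase, for energies, geometries and harmonic frequencies alike; in this class two molecules meet at the saddle point, and both barriers count from the separated molecules. To the electronic barrier is added the change in zero-point energy, the energy that a molecule's vibrations keep even at absolute zero. This step has an electronic barrier of 35.0 kcal/mol; with zero-point energy it stands at 33.6 kcal/mol: a correction of -1.4 kcal/mol. In the 36 steps counted for this class the median correction is -1.1 kcal/mol, four in five from -2.0 kcal/mol to -0.4 kcal/mol; this step's correction lies inside that range. Taking 1.1 kcal/mol off the electronic barrier of each of these steps gave the one with zero-point energy to within 0.9 kcal/mol in at least four cases in five: the margin to keep. 35.0 kcal/mol less 1.1 kcal/mol leaves 33.9 kcal/mol; computed: 33.6 kcal/mol; the gap, 0.3 kcal/mol, lies inside the margin.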